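`C=C[C:4]#[N+:7][O-:8].CO[C:5]#[CH:6]>>C=C[c:4]1[n:7][o:8][cH:6][c:5]1OC`

`C=C[C:4]#[N+:7][O-:8].COC[C:5]#[CH:6]>>C=C[c:4]1[n:7][o:8][cH:6][c:5]1COC`

Each of the two reactions drawn here, read from left to right, is a 1,3-dipolar cycloaddition of a nitrile oxide to an alkyne.

The single change between the two structures is the group on C5 of the alkyne. The methoxy member carries a methoxy group there, its oxygen bonded directly to C5; the methoxymethyl member carries a methoxymethyl group, with a methylene carbon between C5 and the oxygen. Everything else in the drawings is the same. The nitrile oxide is a three-atom chain: C4 is triple-bonded to N7, N7 bears the positive charge, O8 bears the negative charge, and a vinyl group sits on C4. In each alkyne, C5 is triple-bonded to C6, and C6 carries a hydrogen at the end of the chain. In both reactions, two bonds form: C4-C5 and O8-C6. No bond breaks as drawn. C4-N7 and C5-C6, triple in the reactants, become bonds of the new ring. The varied group therefore stands on a reacting atom, one of the two alkyne carbons that take on a new bond. Each product has a five-membered ring of C4, N7, O8, C6 and C5, with the vinyl group on C4, a hydrogen on C6, and the methoxy or methoxymethyl group on C5.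

Two barriers that lie 1.0 kcal/mol or less apart count as too close to call; all barriers here are electronic energies from one level, B3LYP-D3(BJ)/def2-SVP; both media use one set of geometries, optimised in the gas phase; either member's barrier starts from the separated molecules.

In the gas phase, the methoxy member has a barrier of 11.3 kcal/mol and the methoxymethyl member one of 9.0 kcal/mol; the gap is 2.3 kcal/mol, and the lower barrier is the methoxymethyl member's.

In a conductor-like polarizable continuum model of acetonitrile the barrier is 14.1 kcal/mol for the methoxy member and 12.1 kcal/mol for the methoxymethyl member; the methoxymethyl member's is the lower by 2.0 kcal/mol.

Set against the gas phase, the conductor-like model of acetonitrile moves the methoxy member's barrier by +2.8 kcal/mol and the methoxymethyl member's by +3.1 kcal/mol; taken as the methoxymethyl member's barrier less the methoxy member's, the gap is -2.3 kcal/mol in the gas phase and -2.0 kcal/mol in the conductor-like model of acetonitrile, a move of 0.3 kcal/mol.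

For the 182 pairs counted in this class, which 139 reactions make up, a single barrier moves by a median of 2.0 kcal/mol, the gap of a pair by a median of 0.3 kcal/mol, signs left aside; eight of ten gaps stay within 0.9 kcal/mol; counted over the 99 pairs whose gap is called in the gas phase: the same order in the conductor-like model of acetonitrile in 86, the other order in none, too close to call in 13; this pair is among those counted.

Should a further pair of this class come up, take the gap in the gas phase as the estimate of the gap in the conductor-like model of acetonitrile, usually to within 0.9 kcal/mol; against a gap's 0.3 kcal/mol, a barrier's own median move is 2.0 kcal/mol: twice as much or more; none of these numbers says how accurate the continuum model is.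

For this pair the gap's move is 0.3 kcal/mol: within the 0.9 kcal/mol that covers eight cases of ten; and the order stands: the lower barrier is the methoxymethyl member's in the gas phase and in the conductor-like model of acetonitrile.

How often such an estimate holds was counted on some computed cases of the class; for further cases it may hold less often.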